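`[N-:7]=[N+:9]=[O:5].CC(C)O[CH:3]=[CH2:1]>>CC(C)O[C@@H:3]1[N:7]=[N:9][O:5][CH2:1]1`

`[N-:7]=[N+:9]=[O:5].CC(C)(C)[CH:3]=[CH2:1]>>CC(C)(C)[C@H:3]1[N:7]=[N:9][O:5][CH2:1]1`

The two reactions drawn here belong to one class: read from left to right, each is a 1,3-dipolar cycloaddition of nitrous oxide to an alkene.

The nitrous oxide partner is the same in both reactions: a chain of three atoms, with N7 at one end carrying a formal negative charge, N9 in the middle carrying a formal positive charge, and O5 at the other end. The reacting alkene unit is shared too: a terminal methylene carbon, C1, double-bonded to C3, which carries one hydrogen. In both, two new bonds form: O5-C1 closes on the methylene end and N7-C3 closes on the other alkene carbon. C1-C3 drops to a single bond, and so does O5-N9. The one change is the group on C3, itself an atom that gains a bond: the isopropoxy member has an isopropoxy group there, joined through its oxygen, and the tert-butyl member has a tert-butyl group, joined through its central carbon. Each product is a five-membered ring of C1, C3, N7, N9 and O5, with N7 and N9 double-bonded to each other.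

A gap is called only where it is larger than 1.0 kcal/mol; for either member a barrier is the height above the separated molecules; the level B3LYP-D3(BJ)/def2-SVP and the gas phase apply to every barrier here; one set of geometries, from B3LYP-D3(BJ)/def2-SVP, serves both kinds of energy, and the harmonic frequencies come from there too; a free energy here means 298.15 K and an ideal gas at 1 atm for every molecule; from two separated molecules a barrier in free energy also counts the free motion that is lost when the two move as one at the saddle point, which the electronic energy leaves out.

In electronic energy, the isopropoxy member has a barrier of 26.6 kcal/mol and the tert-butyl member one of 23.6 kcal/mol: the two lie 3.0 kcal/mol apart, and the tert-butyl member has the lower barrier.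

In free energy the calculation gives 37.5 kcal/mol for the isopropoxy member and 35.7 kcal/mol for the tert-butyl member, a gap of 1.8 kcal/mol with the tert-butyl member as the lower.

From electronic energy to free energy the isopropoxy member's barrier moves by +10.9 kcal/mol and the tert-butyl member's by +12.1 kcal/mol: the gap (the tert-butyl member's barrier less the isopropoxy member's) goes from -3.0 kcal/mol to -1.8 kcal/mol and so moves by 1.2 kcal/mol.

Taking the counted pairs of the class together, 214 pairs of 201 reactions, a gap moves by 0.3 kcal/mol in the median where a barrier moves by 12.1 kcal/mol (sizes alone), and by 0.7 kcal/mol or less in eight pairs of ten; where the gap is called in electronic energy, in 120 pairs, the order holds in free energy in 103, turns in none and is too close to call in 17; this pair is one of those counted.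

If a further pair of this class is in question, take the gap in electronic energy as the estimate of the gap in free energy, usually to within 0.7 kcal/mol; a barrier by itself moves by 12.1 kcal/mol in the median, at least twice as far as a gap (0.3 kcal/mol); the 0.7 kcal/mol comes from the spread of the gaps' moves and says nothing of the error of the harmonic treatment.

This pair's own move of the gap, 1.2 kcal/mol, lies beyond the 0.7 kcal/mol that covers eight cases of ten; and the order stands: the lower barrier is the tert-butyl member's in electronic energy and in free energy.

How often such an estimate holds was counted on some computed cases of the class; for further cases it may hold less often.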